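`[cH:10]1[cH:3][n:1][n:4][cH:5][n:7]1.C[Si](C)(C)[C:6](C)=[CH2:8]>>C[Si](C)(C)[C@@:6]1(C)[C@@H:3]2[CH:10]=[N:7][C@@H:5]([N:4]=[N:1]2)[CH2:8]1`

`[cH:10]1[cH:3][n:1][n:4][cH:5][n:7]1.C[C:6](C)=[CH2:8]>>C[C:6]1(C)[C@H:3]2[CH:10]=[N:7][C@H:5]([N:4]=[N:1]2)[CH2:8]1`

Each of the two reactions drawn here, read from left to right, is a Diels-Alder reaction of an azine with an alkene or allene.

One group separates the two drawings: on the alkene carbon C6, the trimethylsilyl member carries a trimethylsilyl group where the methyl member carries a methyl group. That group stands directly on an atom that gains a new bond, with its silicon joined to C6 in the trimethylsilyl member. C6 holds a further methyl group in both members, and its partner across the double bond, C8, is a bare methylene end. The alkene of the methyl member is isobutene. The other molecule is the same triazine in both: a six-membered ring that runs N1, N4, C5, N7, C10, C3 and back to N1. In both reactions, C3-C6 and C5-C8 form, so the alkene spans the ring from C3 to C5. C6-C8 drops to a single bond. N1-N4 and C10-N7 each rise to a double bond. C3-N1, N4-C5, C10-C3 and C5-N7 drop to single bonds. Each product is a cage: bridgeheads C3 and C5 are linked by three two-atom bridges, C6-C8, N1-N4 and C10-N7. In the trimethylsilyl member's product, C6 bears methyl and trimethylsilyl; in the methyl member's product, it bears two methyl groups.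

Gaps of 1.0 kcal/mol or less are left uncalled; the energies at both levels rest on the geometries optimised at B3LYP-D3(BJ)/def2-SVP; the barriers are told in electronic energy, in the gas phase; for either member a barrier is the height above the separated molecules. For the trimethylsilyl member the barrier at B3LYP-D3(BJ)/def2-SVP is 13.2 kcal/mol, for the methyl member it is 16.8 kcal/mol: the two lie 3.6 kcal/mol apart, and the trimethylsilyl member has the lower barrier. The trimethylsilyl member comes to a barrier of 17.9 kcal/mol at B3LYP-D3(BJ)/def2-TZVP, the methyl member to one of 20.7 kcal/mol: the two lie 2.8 kcal/mol apart, and the trimethylsilyl member has the lower barrier. The trimethylsilyl member's barrier moves by +4.7 kcal/mol from B3LYP-D3(BJ)/def2-SVP to B3LYP-D3(BJ)/def2-TZVP, the methyl member's by +3.9 kcal/mol; taken as the methyl member's barrier less the trimethylsilyl member's, the gap is +3.6 kcal/mol at B3LYP-D3(BJ)/def2-SVP and +2.8 kcal/mol at B3LYP-D3(BJ)/def2-TZVP, a move of 0.8 kcal/mol. Over 406 counted pairs, made of 314 reactions of this class, the same change of level moves a barrier by 4.3 kcal/mol in the median and a pair's gap by 0.6 kcal/mol, sizes without sign; eight of ten gaps move by 1.3 kcal/mol or less; the order that is called at B3LYP-D3(BJ)/def2-SVP, in 254 pairs, stands at B3LYP-D3(BJ)/def2-TZVP in 203, is turned round in none and is too close to call in 51; this pair is one of those counted. If a further pair of this class is in question, the gap at B3LYP-D3(BJ)/def2-TZVP is estimated as the gap at B3LYP-D3(BJ)/def2-SVP, plus or minus 1.3 kcal/mol in eight cases of ten; against a gap's 0.6 kcal/mol, a barrier's own median move is 4.3 kcal/mol: twice as much or more; what is counted is how the change of level carries through a pair, not the error of either level. With 0.8 kcal/mol, the move of this pair's gap lies within the 1.3 kcal/mol that eight of ten keep; the order of the two holds, with the trimethylsilyl member the lower at B3LYP-D3(BJ)/def2-SVP as at B3LYP-D3(BJ)/def2-TZVP.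

How often such an estimate holds was counted on some computed cases of the class; for further cases it may hold less often.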